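Which groups sit on the reacting atoms? The step is drawn as `N#C[C:8]#[N+:1][O-:7].COC(=O)[C:6](SC)=[CH2:3]>>COC(=O)[C@@:6]1(SC)[O:7][N:1]=[C:8](C#N)[CH2:3]1`. In `N#C[C:8]#[N+:1][O-:7]` a cyano group sits on C8, and C8 is triple-bonded to N1. N1 bears the formal plus charge and is joined to O7, which bears the formal minus charge. In `COC(=O)[C:6](SC)=[CH2:3]` C6 carries a methyl ester group and a methylthio group and is double-bonded to C3, a methylene end with two hydrogens.

Which bonds does the drawing call for? C8-C3 forms, and O7-C6 forms. C8-N1 drops to a double bond, and C3-C6 drops to a single bond. No atom leaves: the product `COC(=O)[C@]1(SC)CC(C#N)=NO1` holds every atom of both partners.

What does the product look like around these atoms? It has a ring of five atoms, running O7, N1, C8, C3, C6 and back to O7. C8 keeps its cyano group and stands between N1 and the methylene C3. O7 stays bonded to N1 and now has C6 as its second neighbour. C6 holds four different groups, namely the ester, the methylthio group, O7 and C3, and the drawing fixes one configuration there. The product as drawn bears no formal charges.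

Which end meets which? The oxygen end of the first partner meets the carbon with the two substituents, and the cyano-bearing carbon meets the methylene end. The ester, methylthio and cyano groups all end up outside the ring.

What shape does the crossing point take? At the saddle point the reacting atoms form a ring of five atoms, and the ester carbonyl group is s-trans to the reacting C3-C6 double bond.

How high is the barrier at this saddle point?

Each number in a solvent rests on single points at the gas-phase geometries, in electronic energy at B3LYP-D3(BJ)/def2-SVP, and is set against the gas phase; the barrier is counted from the complex of the two partners; up to 0.5 kcal/mol counts as about the same. The calculation finds a barrier of 10.2 kcal/mol in the gas phase.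

In acetonitrile the conductor-like model raises the barrier by 0.6 kcal/mol and SMD raises it by 0.6 kcal/mol. In toluene the conductor-like model raises the barrier by 0.3 kcal/mol and SMD raises it by 0.5 kcal/mol: both count as about the same as in the gas phase. Acetonitrile and toluene leave the barrier about where the other does, 0.3 kcal/mol apart, both in the conductor-like model.

By charge is meant the IAO charge. As drawn, the labelled atoms are C8, N1 and O7 of `N#C[C:8]#[N+:1][O-:7]` and C6 and C3 of `[CH2:3]=[C:6](SC)C(=O)OC`: at them C8-C3 forms, O7-C6 forms, C8-N1 drops to a double bond and C3-C6 drops to a single bond. Signs aside, the labelled atoms bear 0.12 e less charge at the transition state than at the reactant end of the path. In every 100 steps computed alike whose labelled atoms bear over 0.10 e less charge, signs aside, at the transition state, acetonitrile in the conductor-like model lowers the barrier in 31, raises it in 33 and leaves it about the same in 36: this step belongs to the 33 with the higher barrier; in SMD acetonitrile raises this step's barrier.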